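Look at the groups on the reacting atoms: in the alkene `C[C:1](C)=[CH:3]C1CCCC1`, C1 carries two methyl groups, and C3 carries one hydrogen and a cyclopentyl ring. Its partner is `[N-:7]=[N+:5]=[O:4]`, a chain of three atoms, N7, N5 and O4, with a formal negative charge on N7 and a formal positive charge on N5. On the other side stands `C[C:1]1(C)[O:4][N:5]=[N:7][C@H:3]1C1CCCC1`. As drawn, from left to right, this step is a 1,3-dipolar cycloaddition of nitrous oxide to an alkene.

What do you have on the product side? You have one neutral molecule with a ring of five atoms: C1, O4, N5, N7 and C3, in that order. Which bonds are new? O4-C1 forms, and N7-C3 forms. The oxygen end of the chain is now bound to the carbon with the two methyl groups, and the terminal nitrogen to the carbon with the cyclopentyl ring. Which bonds are gone as double bonds? C1-C3 drops to a single bond, and O4-N5 drops to a single bond. And the formal charges of the chain? The product is drawn with none. What do you see at C3? It is drawn as a stereocentre, with its configuration specified.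

Each reaction energy is taken between the separate, relaxed molecules of the two sides; the comparison is of electronic energies in the gas phase; the geometries come from B3LYP-D3(BJ)/def2-SVP and stay the same at both levels. The reaction energy of this step is -3.5 kcal/mol at B3LYP/def2-SVP, -10.8 kcal/mol at B3LYP-D3(BJ)/def2-SVP, a shift of -7.3 kcal/mol. Among the 284 steps counted for this class, the shift has a median of -5.0 kcal/mol, eight of ten from -6.1 kcal/mol to -4.0 kcal/mol; this step is among those counted and lies under that span. As to a further step of the class, the estimate of the reaction energy at B3LYP-D3(BJ)/def2-SVP is the value at B3LYP/def2-SVP less 5.0 kcal/mol, usually to within 1.1 kcal/mol, that span's farthest reach from its median; the margin is on the shift between the two levels alone, not on how accurate either level is. On this step: -3.5 kcal/mol less 5.0 kcal/mol gives -8.5 kcal/mol; the value computed at B3LYP-D3(BJ)/def2-SVP is -10.8 kcal/mol, a gap of 2.3 kcal/mol, outside the margin; taken over unchanged, the value at B3LYP/def2-SVP would lie 7.3 kcal/mol from the one at B3LYP-D3(BJ)/def2-SVP.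

How often such an estimate holds was counted on some computed cases of the class; for further cases it may hold less often.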